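The bonds to make I read off `C[C:2]([CH:9]=[CH2:5])=[CH2:6].Fc1c(F)c(F)c(C[CH:7]=[O:8])c(F)c1F>>C[C:2]1=[CH:9][CH2:5][O:8][C@@H:7](Cc2c(F)c(F)c(F)c(F)c2F)[CH2:6]1`: C6-C7 forms and C5-O8 forms. The old double bonds have to give way. C7-O8 drops to a single bond. C6-C2 drops to a single bond, and C9-C5 does the same. C2-C9 rises to a double bond. The methyl group stays on C2, and the methylene with its pentafluorophenyl ring stays on C7. In the product, C2, C9, C5, O8, C7 and C6 make up a six-membered ring. As drawn, from left to right, this step is a hetero-Diels-Alder reaction of a diene with a heterodienophile.

Now I need the saddle point. At that structure the reacting atoms form a ring, and its shape is exo. The saddle point and the minima on both sides were optimised at B3LYP-D3(BJ)/def2-SVP in gas phase. Every other level is a single point on those structures. So I have three questions. How high is the barrier where the structures were optimised? What do the other levels give for it? And what becomes of the reaction energy?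

I fix the convention before any number: unless something else is named, an energy here is an electronic energy at B3LYP-D3(BJ)/def2-SVP in the gas phase and a barrier is counted from the separated molecules.

I start with the optimisation level itself, where the calculation finds a barrier of 20.2 kcal/mol at B3LYP-D3(BJ)/def2-SVP in the gas phase, in electronic energy, above the separated molecules. Next on my list is the name closest to it, B3LYP/def2-SVP. The single point there yields a barrier of 27.4 kcal/mol at B3LYP/def2-SVP//B3LYP-D3(BJ)/def2-SVP in the gas phase, in electronic energy, above the separated molecules. Then I change both name and basis set and take M06-2X/def2-TZVP. That single point yields a barrier of 26.3 kcal/mol at M06-2X/def2-TZVP//B3LYP-D3(BJ)/def2-SVP in the gas phase, in electronic energy, above the separated molecules.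

I turn to the two ends of the step and keep the same order. I begin with a reaction energy of -29.1 kcal/mol at B3LYP-D3(BJ)/def2-SVP in the gas phase, in electronic energy, between the separate, relaxed molecules of the two sides. Beside it I write a reaction energy of -21.7 kcal/mol at B3LYP/def2-SVP//B3LYP-D3(BJ)/def2-SVP in the gas phase, in electronic energy, between the separate, relaxed molecules of the two sides. The third entry is a reaction energy of -28.5 kcal/mol at M06-2X/def2-TZVP//B3LYP-D3(BJ)/def2-SVP in the gas phase, in electronic energy, between the separate, relaxed molecules of the two sides.

Back to the barrier, and now I set each single point against the optimisation level. I take them in the same order. In electronic energy in the gas phase, the change from B3LYP-D3(BJ)/def2-SVP to B3LYP/def2-SVP//B3LYP-D3(BJ)/def2-SVP raises the barrier, counted from the separated molecules, by 7.2 kcal/mol. I close the list with the remaining name: in electronic energy in the gas phase, the change from B3LYP-D3(BJ)/def2-SVP to M06-2X/def2-TZVP//B3LYP-D3(BJ)/def2-SVP raises the barrier, counted from the separated molecules, by 6.1 kcal/mol.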